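`CO[C:8](=[O:5])[N-:3][N+:4]#[C:9]c1ccc(C(F)(F)F)cc1>>CO[c:8]1[o:5][c:9](-c2ccc(C(F)(F)F)cc2)[n:4][n:3]1`

`CO[C:8](=[O:5])[N-:3][N+:4]#[C:9]c1ccccc1Cl>>CO[c:8]1[o:5][c:9](-c2ccccc2Cl)[n:4][n:3]1`

The two reactions shown share their class: either one, taken from left to right as drawn, is a ring closure of an N-acyl nitrile imine to a 1,3,4-oxadiazole.

The single change between the two structures is the aryl group on C9. The 4-(trifluoromethyl)phenyl member carries a phenyl ring with a trifluoromethyl group para to the ring carbon bonded to C9; the 2-chlorophenyl member carries a phenyl ring with a chlorine ortho to that ring carbon. In both members, and on both sides of the arrow, this aryl group is bonded directly to C9, an atom whose bonds change. The trifluoromethyl group and the chlorine themselves stand further off, out on the phenyl ring.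

Left-hand side, both members: an open chain. C8 bears a methoxy group, has a double bond to O5 and is joined to N3, which carries the negative charge. N3 is joined to N4, which carries the positive charge, and N4 has a triple bond to C9.

Right-hand side, both members: a neutral oxadiazole, a five-membered ring of C8, O5, C9, N4 and N3. The new bond is C9-O5, which closes the ring. No bond of the left-hand side is gone outright. With the ring written in localised double bonds, C8-O5 drops to a single bond, N3-C8 rises to a double bond, and C9-N4 is triple on the left and double on the right. The formal charges on N3 and N4 are gone.

One definition serves both members: right-hand side less left-hand side, taken between the reactant and the product, each at its lowest located minimum; a difference of 1.0 kcal/mol or less is too close to call; above that, the lower reaction energy is the more negative or less positive one; reactants and products keep the structures optimised at B3LYP-D3(BJ)/def2-SVP, at whichever level their energy is computed; only the level changes; the reaction energies stay electronic and in the gas phase.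

At M06-2X/def2-TZVP, -31.5 kcal/mol is computed as the reaction energy of the 4-(trifluoromethyl)phenyl member, -27.2 kcal/mol as that of the 2-chlorophenyl member: a difference of 4.3 kcal/mol, and the 4-(trifluoromethyl)phenyl member lies lower.

The reaction energies at ωB97M-V/def2-TZVP are -34.9 kcal/mol (the 4-(trifluoromethyl)phenyl member) and -30.6 kcal/mol (the 2-chlorophenyl member), so that the 4-(trifluoromethyl)phenyl member lies 4.3 kcal/mol lower.

On paper, the 2-chlorophenyl member's reaction forwards and the 4-(trifluoromethyl)phenyl member's backwards add up to an exchange, whose energy is the 2-chlorophenyl member's reaction energy less the 4-(trifluoromethyl)phenyl member's.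

On going from M06-2X/def2-TZVP to ωB97M-V/def2-TZVP the reaction energy of the 4-(trifluoromethyl)phenyl member shifts by -3.4 kcal/mol, the one of the 2-chlorophenyl member by -3.4 kcal/mol: the difference stays at +4.3 kcal/mol, the same to the tenth.

For this class the count runs over 56 pairs, which draw on 53 reactions: a pair's difference changes by a median of 0.1 kcal/mol, against 3.4 kcal/mol for a reaction energy alone, both as sizes; in eight pairs out of ten the change is 0.3 kcal/mol or less; of 33 pairs with a lower member at M06-2X/def2-TZVP, that member is still the lower at ωB97M-V/def2-TZVP in 33, the other one in none, and the call is too close in none; this pair is part of that count.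

Looking ahead to the next pair of this class, no correction is applied: the difference at M06-2X/def2-TZVP is taken over at ωB97M-V/def2-TZVP, and eight times out of ten that misses by 0.3 kcal/mol or less; in 33 of the 33 ranked pairs the lower member stays the same; the 0.1 kcal/mol of a difference compares with 3.4 kcal/mol for a reaction energy on its own: at least double; the accuracy of either level is not what these counts test.

The rule holds exactly here: the difference is the same to the tenth at both settings; the 4-(trifluoromethyl)phenyl member stays the lower member, at M06-2X/def2-TZVP and at ωB97M-V/def2-TZVP.

How often such an estimate holds was counted on some computed cases of the class; for further cases it may hold less often.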